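`Br[C:5]#[N+:3][O-:7].C[C:8]1=[CH:1]C1`

The ring of atoms in which the bonds change has five members: C5, N3, O7, C1 and C8. Three of them come from one molecule and two from the other. Drawn out with its labels, the reaction is `Br[C:5]#[N+:3][O-:7].C[C:8]1=[CH:1]C1>>C[C@:8]12C[C@H:1]1[O:7][N:3]=[C:5]2Br`.

The first molecule is `[O-][N+]#CBr`, labelled `Br[C:5]#[N+:3][O-:7]`. It is a short open chain: a bromine atom on C5, a triple bond from C5 to N3, and a single bond from N3 to O7. N3 carries a formal plus charge and O7 a formal minus charge. C5 and O7 are the two ends that react, and the bromine atom is the one group on either of them.

Its partner is `CC1=CC1`, labelled `C[C:8]1=[CH:1]C1`: a ring of three carbons with one double bond, between C8 and C1. C8 bears a methyl group and C1 bears one hydrogen. The third ring carbon is an unlabelled methylene joined to C8 and C1, and none of its bonds changes as drawn.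

In this step C5-C8 forms and O7-C1 forms, so the two molecules are joined at both ends. In the same step C5-N3 drops to a double bond and C8-C1 drops to a single bond. The nitrogen-oxygen bond is a single line in both drawings.

The product is `C[C@]12C[C@H]1ON=C2Br`, labelled `C[C@:8]12C[C@H:1]1[O:7][N:3]=[C:5]2Br`. It has two rings that share one edge. The five-membered ring runs through C5, N3, O7, C1 and C8. The three-membered ring is made of C8, C1 and the methylene carbon, and it now has no double bond. The bromine atom stays on C5, which is double-bonded to N3. The methyl group stays on C8, whose four neighbours are now all carbons: the methyl carbon, the methylene carbon, C1 and C5. C1 keeps its hydrogen and now carries O7. The formal charges of the open chain are gone from the drawing.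

This reaction's class has a card, which rests on 54 reactions of our own computing; each is, as drawn, a 1,3-dipolar cycloaddition of a nitrile oxide to an alkene, and has a path that joins its two ends; all of them pair a nitrile oxide with a cyclopropene. Energies are electronic energies at ωB97M-V/def2-TZVP//B3LYP-D3(BJ)/def2-SVP in the gas phase; a barrier counts from the separated molecules. The card's median barrier is 9.7 kcal/mol, and eight of ten of its barriers lie between 8.6 kcal/mol and 12.7 kcal/mol. With each member left out in turn, the median of the others misses its barrier by 1.4 kcal/mol on the mean and comes within two kcal/mol for 70% of them. For this reaction the estimate, the median of the other members, is 9.7 kcal/mol. The barrier from the calculation itself is 9.3 kcal/mol. Among the card's barriers this one lies inside the span that holds eight of ten. The estimate came out 0.4 kcal/mol too high, a miss smaller than the card's mean error of 1.4 kcal/mol. At the saddle point, C5-C8: between 2.26 Å and 2.31 Å in eight of ten of the card's reactions, 2.28 Å by the card's estimate, 2.37 Å in the calculation; O7-C1: between 2.35 Å and 2.52 Å in eight of ten of the card's reactions, 2.43 Å by the card's estimate, 2.43 Å in the calculation. Judged by how far the bond changes have come, the transition state is early.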